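`CC(C)(c1ccc(Cl)cc1)[C:9]#[CH:3].Cl[B:1](Cl)[Cl:6]`

Begin with the two ends of the alkyne. C9 carries a quaternary carbon with two methyl groups and a para-chlorophenyl ring; C3 carries one hydrogen. The boron atom B1 carries three chlorines, and Cl6 is one of them. The reaction as drawn is `CC(C)(c1ccc(Cl)cc1)[C:9]#[CH:3].Cl[B:1](Cl)[Cl:6]>>CC(C)(c1ccc(Cl)cc1)/[C:9](=[CH:3]/[Cl:6])[B:1](Cl)Cl`. Reading from left to right, C9-B1 forms, C3-Cl6 forms and B1-Cl6 breaks, while C9-C3 is drawn triple on the left and double on the right. As drawn, from left to right, this step is a haloboration of an alkyne, boron and the halogen adding to one side over four centres.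

What has to be known next? How high the saddle point stands, and in what that height is counted. A sceptic asks for the convention before any energy: the setting, unless another is named: electronic energy, ωB97M-V/def2-TZVP//B3LYP-D3(BJ)/def2-SVP, the gas phase, with a barrier measured from the separated molecules. The calculation assigns the step a 17.8 kcal/mol barrier above the separated molecules, in electronic energy at ωB97M-V/def2-TZVP//B3LYP-D3(BJ)/def2-SVP in the gas phase.

Is that the barrier, or one version of it? Take zero-point energy next: the step shows an 18.4 kcal/mol barrier above the separated molecules, in electronic energy with zero-point energy at ωB97M-V/def2-TZVP//B3LYP-D3(BJ)/def2-SVP in the gas phase. What does enthalpy say? Here the step carries an 18.0 kcal/mol barrier above the separated molecules, in enthalpy at ωB97M-V/def2-TZVP//B3LYP-D3(BJ)/def2-SVP in the gas phase.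

What of free energy? The step now stands at a 31.6 kcal/mol barrier above the separated molecules, in free energy (harmonic, 1 atm) at ωB97M-V/def2-TZVP//B3LYP-D3(BJ)/def2-SVP in the gas phase. Does the treatment of the low modes touch that figure? With that treatment changed, the step has a 32.1 kcal/mol barrier above the separated molecules, in free energy (low modes after Grimme, 1 atm) at ωB97M-V/def2-TZVP//B3LYP-D3(BJ)/def2-SVP in the gas phase.

One convention is still open. A standard state is the reference concentration or pressure to which a free energy is referred, and for dissolved species it is a fixed concentration. Under that convention, the harmonic figure becomes a 29.7 kcal/mol barrier above the separated molecules, in free energy (harmonic, 1 M) at ωB97M-V/def2-TZVP//B3LYP-D3(BJ)/def2-SVP in the gas phase.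

What happens when only the level changes? With the saddle point and the minima on both sides kept as optimised at B3LYP-D3(BJ)/def2-SVP, the barrier in electronic energy above the separated molecules in the gas phase comes to 12.4 kcal/mol at B3LYP-D3(BJ)/def2-SVP, 23.6 kcal/mol at B3LYP/6-31G(d), 12.8 kcal/mol at B3LYP-D3(BJ)/6-31G(d), 9.5 kcal/mol at PBE0-D3(BJ)/def2-SVP and 17.8 kcal/mol at ωB97M-V/def2-TZVP. Each alternative also has to be set against the level of the geometries. For the plain functional on the other basis set, set against B3LYP-D3(BJ)/def2-SVP, B3LYP/6-31G(d)//B3LYP-D3(BJ)/def2-SVP raises the barrier, counted from the separated molecules, by 11.2 kcal/mol; both barriers are in electronic energy in the gas phase.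

One question remains: what does a surrounding continuum do to the barrier? Two continuum models stand beside the gas phase here. At B3LYP-D3(BJ)/def2-SVP, in electronic energy, a conductor-like polarizable continuum model of acetonitrile in place of the gas phase lowers the barrier, counted from the separated molecules, by 2.8 kcal/mol. At B3LYP-D3(BJ)/def2-SVP, in electronic energy, a conductor-like polarizable continuum model of toluene in place of the gas phase lowers the barrier, counted from the separated molecules, by 1.4 kcal/mol.

Where does the step lead? The path has a reaction energy of -10.7 kcal/mol between the minima at the two ends of the path, in electronic energy at B3LYP-D3(BJ)/def2-SVP in the gas phase. The step has a reaction energy of -9.7 kcal/mol between the minima at the two ends of the path, in electronic energy at ωB97M-V/def2-TZVP//B3LYP-D3(BJ)/def2-SVP in the gas phase.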